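Which bonds have to be made and broken in `C[C:6]#[N+:7][CH2-:3].C[C:1]#[C:8]C1CCCC1>>C[C:6]1=[N:7][CH2:3][C:1](C)=[C:8]1C1CCCC1`, and how high is its barrier?

As drawn, from left to right, this step is a 1,3-dipolar cycloaddition of a nitrile ylide to an alkyne.

Two bonds have to be made, C6-C8 and C3-C1, and none has to break outright. Let us go through the partners patiently. The ylide is a chain of three atoms: C6 carries a methyl group and is triple-bonded to N7, which bears the formal positive charge, and N7 is joined to C3, a methylene end with the formal negative charge. The alkyne has a methyl group on C1 and a cyclopentyl group on C8. The new bond C6-C8 joins the methyl-bearing carbon of the ylide to the cyclopentyl-bearing carbon of the alkyne, and the new bond C3-C1 joins the methylene end to the methyl-bearing carbon of the alkyne. The alkyne's C8-C1 drops to a double bond, and the triple bond of the ylide drops to a double bond as well. The product is neutral, with a five-membered ring of C6, N7, C3, C1 and C8.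

The structures are the gas-phase ones throughout, and a solvent model is laid on them in single-point calculations; one level serves throughout, B3LYP-D3(BJ)/def2-SVP, and the energies are electronic; as its zero a barrier has the separated molecules. This step's barrier stands at 8.0 kcal/mol in the gas phase and at 9.8 kcal/mol in a conductor-like polarizable continuum model of acetonitrile: the change of medium shifts the barrier by +1.8 kcal/mol. In the class as counted, 305 steps, this change of medium moves the barrier by +1.8 kcal/mol in the median; +1.1 kcal/mol to +2.6 kcal/mol covers eight of ten steps; this step, itself counted, lies within that span. As for a further step of this class, the barrier in the gas phase plus 1.8 kcal/mol serves as the estimate of the one in the conductor-like model of acetonitrile, in most cases within 0.8 kcal/mol, the farthest that the span runs from its median; no error of a continuum model is in that margin, only the spread of the shift. For the step at hand, 8.0 kcal/mol plus 1.8 kcal/mol gives 9.8 kcal/mol, the very value computed in the conductor-like model of acetonitrile, to the tenth; the barrier in the gas phase, left as it is, lies 1.8 kcal/mol from the value computed in the conductor-like model of acetonitrile.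

How often such an estimate holds was counted on some computed cases of the class; for further cases it may hold less often.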